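`C[C:7]([CH3:6])=[C:5](C)[C:3](C1CC1)=[O:8]>>C[C:7](=[CH2:6])/[C:5](C)=[C:3](/C1CC1)[OH:8]`

`COC[C:3](=[O:8])[C:5](C)=[C:7](C)[CH3:6]>>COC/[C:3]([OH:8])=[C:5](\C)[C:7](C)=[CH2:6]`

The two reactions shown share their class: either one, taken from left to right as drawn, is a [1,5] sigmatropic shift of hydrogen from a methyl group, cis to the carbonyl group, to the oxygen of an enone or enal, giving a dienol.

The single change between the two structures is the group on C3: a cyclopropyl ring in the cyclopropyl member, a methoxymethyl group in the methoxymethyl member. On the left-hand side of each reaction stands an enone: C3 carries the carbonyl oxygen O8 and is bonded to C5, C5 is double-bonded to C7, and C7 bears the methyl carbon C6, which carries H6. On the right-hand side stands a dienol: O8 is a hydroxyl oxygen on C3, and C6 is a methylene end on C7. For both members alike, the right-hand side has the new bond H6-O8, and H6-C6 is lost. C6-C7 rises to a double bond, and C5-C3 rises to a double bond. C7-C5 drops to a single bond, and C3-O8 drops to a single bond. The changed group stands on C3 on both sides, directly on an atom whose bonds change: the cyclopropyl ring through a ring carbon, the methoxymethyl group through its methylene carbon, with its ether oxygen two bonds from C3.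

Two reaction energies within 1.0 kcal/mol of each other are too close to call; otherwise the more negative one is named as the lower; both reaction energies are defined alike: the difference between the reactant and the product, each at its lowest located minimum, with the left-hand side subtracted; what is compared throughout is the electronic reaction energy at B3LYP-D3(BJ)/def2-SVP; the structures of reactants and products were optimised once, in the gas phase, and both media use them.

The cyclopropyl member has a reaction energy of 12.1 kcal/mol in the gas phase, the methoxymethyl member one of 10.4 kcal/mol; the difference comes to 1.7 kcal/mol, and the lower value belongs to the methoxymethyl member.

Taken in a conductor-like polarizable continuum model of toluene, the reaction energy is 12.6 kcal/mol in the cyclopropyl member's case and 11.0 kcal/mol in the methoxymethyl member's; the two differ by 1.6 kcal/mol, with the methoxymethyl member the lower.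

On paper, the methoxymethyl member's reaction forwards and the cyclopropyl member's backwards add up to an exchange, whose energy is the methoxymethyl member's reaction energy less the cyclopropyl member's.

From the gas phase to the conductor-like model of toluene, +0.5 kcal/mol is the shift of the cyclopropyl member's reaction energy and +0.6 kcal/mol that of the methoxymethyl member's: the difference goes from -1.7 kcal/mol to -1.6 kcal/mol, a change of 0.1 kcal/mol.

For this class the count runs over 148 pairs, which draw on 120 reactions: the median shift of a reaction energy is 0.5 kcal/mol in size, the median change of a difference 0.2 kcal/mol; eight in ten differences change by 0.4 kcal/mol or less; of 89 pairs with a lower member in the gas phase, that member is still the lower in the conductor-like model of toluene in 86, the other one in none, and the call is too close in 3; the pairs counted for the class include this pair.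

In the case of one more pair from this class, take the difference in the conductor-like model of toluene to be its value in the gas phase: within 0.4 kcal/mol of that value eight times out of ten; the ranking is kept in 86 of 89 ranked pairs; one reaction energy alone shifts by 0.5 kcal/mol in the median, at least double the 0.2 kcal/mol of a difference; what is measured is the change of medium, not the error of the continuum model.

Carried over unchanged, this pair's difference would be off by 0.1 kcal/mol, within the 0.4 kcal/mol allowed; the ranking is the same both times: the methoxymethyl member lies lower in the gas phase and in the conductor-like model of toluene.

How often such an estimate holds was counted on some computed cases of the class; for further cases it may hold less often.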